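`CC(C)C[C@@H:4]([CH:2]=[CH2:6])[O:9][C:1]#[N:3]`

N3-C6 and O9-C4 are the two bonds to be made and broken in `CC(C)C[C@@H:4]([CH:2]=[CH2:6])[O:9][C:1]#[N:3]>>CC(C)C/[CH:4]=[CH:2]/[CH2:6][N:3]=[C:1]=[O:9]`. N3-C6 is the new bond, joining the cyano nitrogen to the end carbon of the vinyl group. O9-C4 breaks, and this separates the oxygen from the carbon that carried it.

The step drawn here, read from left to right, is a [3,3]-sigmatropic rearrangement of an allylic cyanate or thiocyanate to an isocyanate or isothiocyanate.

What is the molecule on the left? It is an allylic cyanate. C4 is a saturated carbon bearing O9, one hydrogen, an isobutyl group and a vinyl group made of C2 and C6. O9 links C4 to the cyano group, in which C1 is the carbon and N3 the nitrogen, joined by a triple bond. C4 has four different groups on it and is drawn as a stereocentre.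

What is the molecule on the right? It is an isocyanate. N3 now stands between C6 and C1, and C1 carries double bonds to both N3 and O9. C6 is a methylene carbon, joined by a single bond to C2, and C2 and C4 form the alkene, drawn trans. The isobutyl group stays on C4, which is no longer a stereocentre.

Which other bonds change? There are four, all inside the same six atoms. C1-O9 rises to a double bond and N3-C1 drops to a double bond. C4-C2 rises to a double bond and C2-C6 drops to a single bond.

How are the reacting atoms connected? In the reactant they form an open chain, running N3, C1, O9, C4, C2, C6, with N3 and C6 as its two ends. At the saddle point the reacting atoms form a ring of six atoms, closed on one side by the forming N3-C6 bond, and the breaking O9-C4 bond lies across from it.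

What sits on these six atoms? C4 bears the isobutyl group and a hydrogen, and the branch of that group stands one carbon away from C4. C2 bears one hydrogen. C6 is a methylene end with two hydrogens. C1, N3 and O9 carry no group at all.

At B3LYP-D3(BJ)/def2-SVP in the gas phase: electronic energies, counted from the minimum at the reactant end of the path; a bond's progress is the share made of its change in Wiberg bond order between the path's two ends.

11.9 kcal/mol is the barrier, -30.9 kcal/mol the reaction energy.

The saddle point has N3-C6 at 2.47 Å (bond order 0.17) and O9-C4 at 2.03 Å (bond order 0.33).

At the saddle point the two forming and breaking bonds have come 38% of their way on the mean; its class, 162 steps computed alike, has a median of 38%, with eight of ten from 34% to 41%: this step lies inside that span.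

Cut in two at their median reaction energy, -29.8 kcal/mol, these steps part so: the more downhill half has its saddle points at a median of 36%, the other half at 40%: in this class the bonds have come less far at the saddle points of the more downhill steps; this step is of the more downhill half.

Three classes, computed alike and ordered by their median reaction energies, each with that median and, behind it, the median of how far the bonds have come at its saddle points: 205 steps of the kind a 1,3-dipolar cycloaddition of a nitrile sulfide to an alkyne: -75.4 kcal/mol, 18%; this step's own class, 162 steps: -29.8 kcal/mol, 38%; 143 steps of the kind a [2+2] cycloreversion of a beta-lactone to a ketene and a carbonyl compound: +25.4 kcal/mol, 62%.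

A next step of this step's class has 4 points to allow for around the class's median: eight of ten or more of its steps keep within that; less far the more downhill that next step is.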